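`COC(=O)[N:4]=[N+:6]=[N-:5].C1CC1[CH:1]=[CH2:2]`

Which groups sit on the reacting atoms? N4 carries the ester group, N6 is the middle nitrogen of the azide with the formal plus charge, and N5 is the end nitrogen with the formal minus charge. On the alkene, C1 carries the cyclopropyl ring and C2 is a bare methylene end. The step as drawn is `COC(=O)[N:4]=[N+:6]=[N-:5].C1CC1[CH:1]=[CH2:2]>>COC(=O)[N:4]1[N:6]=[N:5][CH2:2][C@H:1]1C1CC1`.

The step drawn here, read from left to right, is a 1,3-dipolar cycloaddition of an azide to an alkene.

What has to change? N4-C1 and N5-C2 are the new bonds, and C1-C2 and N4-N6 each drop to a single bond. The product ring holds five atoms: N4, N6, N5, C2 and C1.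

How high should the climb be, and how far down should the step lead? The forecaster expected the ester group to lower the empty orbital of the azide. The alkene should supply the filled orbital, and the forecaster thought the cyclopropyl group would enrich it somewhat. The forecaster reasoned that the linear azide would have to distort and that the partners would have to align. The ester group should lower the barrier slightly against the unsubstituted case. For the product, the forecaster reasoned that two sigma bonds would be gained at the expense of two pi bonds. It concluded that the product should lie below the separated reactants.

What does the calculation say about the climb? Unless something else is named, barriers are counted from the separated molecules and given in electronic energy, in the gas phase, at ωB97M-V/def2-TZVP//B3LYP-D3(BJ)/def2-SVP. The saddle point comes out with a barrier of 19.4 kcal/mol at ωB97M-V/def2-TZVP//B3LYP-D3(BJ)/def2-SVP in the gas phase, in electronic energy, above the separated molecules. The blind forecast of 19.5 kcal/mol for the barrier in electronic energy above the separated molecules at ωB97M-V/def2-TZVP//B3LYP-D3(BJ)/def2-SVP in the gas phase turned out 0.1 kcal/mol too high, which counts as a hit.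

What happens when the kind of energy changes? Zero-point energy is the vibrational energy that a molecule keeps even at absolute zero. With this term the step has a barrier of 20.5 kcal/mol at ωB97M-V/def2-TZVP//B3LYP-D3(BJ)/def2-SVP in the gas phase, in electronic energy with zero-point energy, above the separated molecules. Enthalpy brings a barrier of 20.0 kcal/mol at ωB97M-V/def2-TZVP//B3LYP-D3(BJ)/def2-SVP in the gas phase, in enthalpy, above the separated molecules. Free energy brings a barrier of 32.9 kcal/mol at ωB97M-V/def2-TZVP//B3LYP-D3(BJ)/def2-SVP in the gas phase, in free energy (harmonic, 1 atm), above the separated molecules. The treatment of the low modes yields a barrier of 33.7 kcal/mol at ωB97M-V/def2-TZVP//B3LYP-D3(BJ)/def2-SVP in the gas phase, in free energy (low modes after Grimme, 1 atm), above the separated molecules. A change of standard state yields a barrier of 31.0 kcal/mol at ωB97M-V/def2-TZVP//B3LYP-D3(BJ)/def2-SVP in the gas phase, in free energy (harmonic, 1 M), above the separated molecules, and with the low-mode treatment a barrier of 31.8 kcal/mol at ωB97M-V/def2-TZVP//B3LYP-D3(BJ)/def2-SVP in the gas phase, in free energy (low modes after Grimme, 1 M), above the separated molecules.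

What do other levels make of the same structures? One set of structures, the saddle point and the minima on both sides as optimised at B3LYP-D3(BJ)/def2-SVP, gives a barrier in electronic energy above the separated molecules in the gas phase of 11.7 kcal/mol at B3LYP-D3(BJ)/def2-SVP, 16.1 kcal/mol at B3LYP/6-31G(d), 18.6 kcal/mol at M06-2X/6-311+G(d,p), 21.9 kcal/mol at M06-2X/def2-TZVP and 19.4 kcal/mol at ωB97M-V/def2-TZVP. Taking them in turn, with B3LYP-D3(BJ)/def2-SVP as the reference, B3LYP/6-31G(d)//B3LYP-D3(BJ)/def2-SVP gives a barrier, counted from the separated molecules, that is 4.4 kcal/mol higher, in electronic energy in the gas phase. Next, with B3LYP-D3(BJ)/def2-SVP as the reference, M06-2X/6-311+G(d,p)//B3LYP-D3(BJ)/def2-SVP gives a barrier, counted from the separated molecules, that is 6.9 kcal/mol higher, in electronic energy in the gas phase. Then, with B3LYP-D3(BJ)/def2-SVP as the reference, M06-2X/def2-TZVP//B3LYP-D3(BJ)/def2-SVP gives a barrier, counted from the separated molecules, that is 10.2 kcal/mol higher, in electronic energy in the gas phase.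

How far does a continuum around the molecules move the climb? Going from the gas phase to a conductor-like polarizable continuum model of acetonitrile at B3LYP-D3(BJ)/def2-SVP, in electronic energy, moves the barrier, counted from the separated molecules, by 0.9 kcal/mol: the two values count as about the same, and going from the gas phase to the SMD (solvation model based on density) continuum model of acetonitrile at B3LYP-D3(BJ)/def2-SVP, in electronic energy, moves the barrier, counted from the separated molecules, by 0.4 kcal/mol: the two values count as about the same. For the second medium, going from the gas phase to a conductor-like polarizable continuum model of toluene at B3LYP-D3(BJ)/def2-SVP, in electronic energy, moves the barrier, counted from the separated molecules, by 0.6 kcal/mol: the two values count as about the same, and going from the gas phase to the SMD (solvation model based on density) continuum model of toluene at B3LYP-D3(BJ)/def2-SVP, in electronic energy, moves the barrier, counted from the separated molecules, by 0.6 kcal/mol: the two values count as about the same.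

Where does the step lead? The path ends at a reaction energy of -28.3 kcal/mol at ωB97M-V/def2-TZVP//B3LYP-D3(BJ)/def2-SVP in the gas phase, in electronic energy, between the minima at the two ends of the path. The geometry's own level has a reaction energy of -23.8 kcal/mol at B3LYP-D3(BJ)/def2-SVP in the gas phase, in electronic energy, between the minima at the two ends of the path. Then comes a reaction energy of -31.8 kcal/mol at ωB97M-V/def2-TZVP//B3LYP-D3(BJ)/def2-SVP in the gas phase, in electronic energy, between the separate, relaxed molecules of the two sides. The blind forecast of -30.0 kcal/mol for the reaction energy in electronic energy between the separate, relaxed molecules of the two sides at ωB97M-V/def2-TZVP//B3LYP-D3(BJ)/def2-SVP in the gas phase turned out 1.8 kcal/mol too high, which counts as a hit.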